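`C/[CH:9]=[C:4](N)\[C:1](C)=[C:6](/C)N`

Start with the ring of atoms in which the bonds change. At the transition state the reacting atoms C9, C4, C1 and C6 form a ring of four atoms, and everything you have to follow today happens among those four. Here is the reaction as drawn: `C/[CH:9]=[C:4](N)\[C:1](C)=[C:6](/C)N>>C[CH:9]1[C:4](N)=[C:1](C)[C:6]1(C)N`.

Take the left side and walk along the chain with me. C9 carries a methyl group and a hydrogen, and it is double-bonded to C4. C4 carries an amino group and is single-bonded to C1. C1 carries a methyl group and is double-bonded to C6. C6 carries a methyl group and an amino group. So you have two double bonds joined through a single bond, a diene with C9 and C6 at its two ends.

Now the right side. What has happened to the two ends? C6 and C9 are joined, and the drawing shows a ring of four carbons with one double bond in it, between C4 and C1. Check the groups, atom by atom. Every methyl group, every amino group and the hydrogen on C9 stays on the carbon that held it on the left. Both sides contain the same atoms, and only the bonds among the four ring carbons differ.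

Which bonds are those? Read them off the two drawings. C6-C9 forms. C4-C9 drops to a single bond, C4-C1 rises to a double bond, and C1-C6 drops to a single bond. That is one new bond and three bonds that change their order.

Three questions are open, and I want you to carry them along the path. Where does the transition state lie? How high is it? In how many stages do the bonds change?

To walk the path you need the ground rules. Barriers are counted from the minimum at the reactant end of the path; unless something else is named they are given in electronic energy, in the gas phase, at B3LYP-D3(BJ)/def2-SVP. Bond orders are Wiberg bond orders in the IAO basis and charges are IAO charges.

Your eye belongs on the gap between C6 and C9, the two ends of the chain. At 1% of the stretch of the path in which the bonds change the electronic energy at B3LYP-D3(BJ)/def2-SVP in the gas phase is 16.2 kcal/mol above the minimum at the reactant end of the path, with C6-C9 at 2.81 Å (bond order 0.08).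

Now go on to the top of the climb. Where does the transition state lie? The transition state comes at 58% of the stretch of the path in which the bonds change, and judged by how far the bond changes have come, the transition state is central. How high is it? The climb comes out as a 34.5 kcal/mol barrier in electronic energy above the minimum at the reactant end of the path at B3LYP-D3(BJ)/def2-SVP in the gas phase, with a 37.4 kcal/mol barrier in electronic energy above the minimum at the reactant end of the path at ωB97M-V/def2-TZVP//B3LYP-D3(BJ)/def2-SVP in the gas phase right beside it.

And the stages, how many are there? Along the path the bonds change in one stage. What of the new bond itself, the one that joins the two ends of the chain? C6-C9 is half changed at 63% of the stretch of the path in which the bonds change.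

Now go past the saddle point and come back to the same two atoms. At 77% of the stretch of the path in which the bonds change the electronic energy at B3LYP-D3(BJ)/def2-SVP in the gas phase is 29.8 kcal/mol above the minimum at the reactant end of the path, with C6-C9 at 2.00 Å (bond order 0.66). At 77% of that stretch the path is not yet at its end: the energy there lies 23.0 kcal/mol above the minimum at the product end of the path. The step as a whole carries a 6.8 kcal/mol reaction energy in electronic energy between the minima at the two ends of the path at B3LYP-D3(BJ)/def2-SVP in the gas phase.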